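Let us look at the ring of five reacting atoms at the saddle point, and read those atoms off the step as drawn: `N#Cc1cccc([C:8]#[N+:9][O-:7])c1.C[C:2]#[C:5]C(F)(F)F>>C[c:2]1[c:8](-c2cccc(C#N)c2)[n:9][o:7][c:5]1C(F)(F)F`.

As drawn, from left to right, this step is a 1,3-dipolar cycloaddition of a nitrile oxide to an alkyne.

We take the atoms one at a time. From the one molecule come C8, N9 and O7: C8 carries the benzene ring with its cyano group, N9 carries a formal positive charge, and O7 a formal negative one. From the other come C2, which carries the methyl group, and C5, which carries the trifluoromethyl group. Two bonds form, C8-C2 and O7-C5. C8-N9 and C2-C5 are drawn as triple bonds on the left, and on the right we find both inside the product's ring.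

The structures come from one optimisation. The saddle point and the minima on both sides are B3LYP-D3(BJ)/def2-SVP structures, and each other level we discuss is a single point on them. Two questions stand open on the board. How high is this saddle point at each level? And how far apart do those levels place it?

For the energies, the level is B3LYP-D3(BJ)/def2-SVP in the gas phase, the energies are given in electronic energy and a barrier is counted from the separated molecules, unless something else is named. We write down a barrier of 12.5 kcal/mol in electronic energy above the separated molecules at B3LYP-D3(BJ)/def2-SVP in the gas phase. Next to it goes a barrier of 17.1 kcal/mol in electronic energy above the separated molecules at M06-2X/6-311+G(d,p)//B3LYP-D3(BJ)/def2-SVP in the gas phase. The third entry is a barrier of 14.9 kcal/mol in electronic energy above the separated molecules at PBE0-D3(BJ)/def2-TZVP//B3LYP-D3(BJ)/def2-SVP in the gas phase.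

Now we turn from the saddle point to the two ends of the step, keeping the same order of levels. Our calculation has a -78.0 kcal/mol reaction energy in electronic energy between the separate, relaxed molecules of the two sides at B3LYP-D3(BJ)/def2-SVP in the gas phase. The second entry in this column is a -78.9 kcal/mol reaction energy in electronic energy between the separate, relaxed molecules of the two sides at M06-2X/6-311+G(d,p)//B3LYP-D3(BJ)/def2-SVP in the gas phase. The column closes with a -81.0 kcal/mol reaction energy in electronic energy between the separate, relaxed molecules of the two sides at PBE0-D3(BJ)/def2-TZVP//B3LYP-D3(BJ)/def2-SVP in the gas phase.

That leaves the second question, and we go back to the barriers, taking each single point in turn against the level of the geometries. We begin with the first of them: set against B3LYP-D3(BJ)/def2-SVP, M06-2X/6-311+G(d,p)//B3LYP-D3(BJ)/def2-SVP raises the barrier, counted from the separated molecules, by 4.6 kcal/mol; both barriers are in electronic energy in the gas phase. For the other single point, set against B3LYP-D3(BJ)/def2-SVP, PBE0-D3(BJ)/def2-TZVP//B3LYP-D3(BJ)/def2-SVP raises the barrier, counted from the separated molecules, by 2.4 kcal/mol; both barriers are in electronic energy in the gas phase.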